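`C[C:9]1=[C:6](c2ccncc2)[N:4](C)[C:5](=[O:7])[C:3]1=O`

Trust the drawing first and nothing else yet. The reactant is a ring of five atoms. N4 carries a methyl group, C6 carries a pyridyl ring, and C9 carries a second methyl group. C3 and C5 each carry a carbonyl oxygen, and C5 stands between N4 and C3. The reaction as drawn is `C[C:9]1=[C:6](c2ccncc2)[N:4](C)[C:5](=[O:7])[C:3]1=O>>C[C:9](/[C:6](c1ccncc1)=[N:4]/C)=[C:3]=O.[C-:5]#[O+:7]`.

The step drawn here, read from left to right, is a loss of carbon monoxide from a pyrrole-2,3-dione to an imidoylketene.

What must change can be read off both sides. Two bonds break, N4-C5 and C5-C3, and C5 goes off with O7 as carbon monoxide. C5-O7 rises to a triple bond. N4-C6 rises to a double bond, C3-C9 rises to a double bond, and C9-C6 drops to a single bond.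

From the structures one would expect C5-C3 to be the weak bond, since two carbonyl carbons would share it. The forecaster reasoned that the nitrogen lone pair would strengthen N4-C5. The forecaster concluded that C5-C3 would change before N4-C5. The forecaster pictured a path in two stages, with the rupture of C5-C3 and then the cleavage of N4-C5. The forecaster argued that the loss of N4-C5 should push the barrier up and that the triple bond of carbon monoxide should temper it. The forecaster expected the transition state to be central.

None of that is worth anything until it is tested. One convention comes ahead of any energy: barriers are counted from the minimum at the reactant end of the path; unless something else is named they are given in electronic energy, in the gas phase, at B3LYP-D3(BJ)/def2-SVP. The bond orders are of Wiberg's kind, in the IAO basis and the charges are IAO charges.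

Look at C5, the atom that goes: how long are N4-C5 and C5-C3? 3% into the stretch of the path in which the bonds change, the electronic energy at B3LYP-D3(BJ)/def2-SVP in the gas phase stands at 10.9 kcal/mol above the minimum at the reactant end of the path; N4-C5 is 1.41 Å long (bond order 1.09), C5-C3 is 1.71 Å long (0.78).

How high is the pass that C5 must cross? The climb comes out as a barrier of 50.0 kcal/mol in electronic energy above the minimum at the reactant end of the path at B3LYP-D3(BJ)/def2-SVP in the gas phase. Beside it stands a barrier of 47.3 kcal/mol in electronic energy above the minimum at the reactant end of the path at ωB97M-V/def2-TZVP//B3LYP-D3(BJ)/def2-SVP in the gas phase. On the height, the blind forecast of 35.0 kcal/mol for the barrier in electronic energy above the minimum at the reactant end of the path at B3LYP-D3(BJ)/def2-SVP in the gas phase came out 15.0 kcal/mol too low.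

Where on the path does that saddle lie? The transition state comes at 58% of the stretch of the path in which the bonds change. The blind forecast that the transition state would be central does not hold: judged by how far the bond changes have come, the transition state is late.

Do N4-C5 and C5-C3 let go together, or one after the other? N4-C5 reaches half of its change at 38% of the stretch of the path in which the bonds change, and C5-C3 reaches half of its change at 42% of that stretch. Concerning the sequence, the blind forecast that C5-C3 would change before N4-C5 along the path stays open: the calculation does not settle it. As for the shape of the path, the forecast that the path would run in two stages does not hold: the path runs in one stage.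

Beyond the saddle, what is left of N4-C5 and C5-C3? 98% into the stretch of the path in which the bonds change, the electronic energy at B3LYP-D3(BJ)/def2-SVP in the gas phase stands at 45.5 kcal/mol above the minimum at the reactant end of the path; N4-C5 is 2.50 Å long (bond order 0.11), C5-C3 is 2.80 Å long (0.03).

At 98% of that stretch the path is not yet at its end: the energy there lies 4.7 kcal/mol above the minimum at the product end of the path. The step as a whole has a reaction energy in electronic energy between the minima at the two ends of the path at B3LYP-D3(BJ)/def2-SVP in the gas phase that comes to 40.8 kcal/mol. On the same geometries the more reliable ωB97M-V/def2-TZVP gives this step a reaction energy of +31.7 kcal/mol.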